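What sits on the chain, read off `C[Si](C)(C)/[C:5](=[CH:2]/[CH:3]=[CH2:6])[CH:9]=[CH2:8]>>C[Si](C)(C)[C:5]1=[CH:9][CH2:8][CH2:6][CH:3]=[CH:2]1`: one trimethylsilyl group, on C5, and every other chain carbon carries hydrogen alone. The step drawn here, read from left to right, is a 6 pi electrocyclic ring closure.

The reactant `[CH2:6]=[CH:3]/[CH:2]=[C:5](\[CH:9]=[CH2:8])[Si](C)(C)C` is an open chain of six carbons, running C6, C3, C2, C5, C9, C8. Its three double bonds are C6-C3, C2-C5 and C9-C8, with the single bonds C3-C2 and C5-C9 between them. C6 and C8 are the chain ends, each a methylene end with two hydrogens. C3, C2 and C9 bear one hydrogen each. C5 bears the silyl group, whose silicon holds three methyl groups; none of the bonds in that group changes. So the silyl group stands on the middle double bond, with C2 and C9 as its neighbours in the chain. About the C2-C5 double bond, as drawn, C3 and C9 are cis, and the silyl group is trans to C3.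

One bond forms: C6-C8, the new bond between the two methylene ends. Nothing breaks. C6-C3 drops to a single bond, C2-C5 drops to a single bond, and C9-C8 drops to a single bond. C3-C2 rises to a double bond, and C5-C9 rises to a double bond.

The product `C[Si](C)(C)[C:5]1=[CH:9][CH2:8][CH2:6][CH:3]=[CH:2]1` is a six-membered carbon ring, closed by the new bond, with its two methylene groups side by side and the silyl group on C5, now a ring carbon doubly bonded to C9.

Geometries from B3LYP-D3(BJ)/def2-SVP; on them electronic energies in the gas phase, barriers from the reactant at its lowest located minimum. This step's barrier is 27.0 kcal/mol at B3LYP/def2-SVP and 25.7 kcal/mol at B3LYP-D3(BJ)/def2-SVP: it moves by -1.3 kcal/mol. Of its class 171 steps are computed alike: for them that move has a median of -1.5 kcal/mol, and eight of ten lie between -3.3 kcal/mol and -1.0 kcal/mol: this step lies inside that span. Add the class's median to a barrier at B3LYP/def2-SVP: in eight of ten or more of these steps the sum lay within 1.8 kcal/mol of the barrier at B3LYP-D3(BJ)/def2-SVP; on a next step of the class allow for as much. For this step too the sum came within the allowance: 25.5 kcal/mol, 0.2 kcal/mol from its barrier at B3LYP-D3(BJ)/def2-SVP.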